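Study notes on this step, reacting atoms first. In guanidine, `N[C:8](N)=[NH:3]`, C8 carries two amino groups and a double bond to N3, and N3 carries one hydrogen. In ethylmethylamine, `C[NH:9][CH2:1]C`, N9 carries a methyl group and H9, while its neighbour C1 is a methylene carbon that carries a methyl group, H1 and one further hydrogen. Neither molecule has a formal charge as drawn. The whole step is `N[C:8](N)=[NH:3].C[NH:9][CH2:1]C>>C/[N:9]=[CH:1]/C.N[CH:8](N)[NH2:3]`. A carbon-hydrogen bond forms, a hydrogen-nitrogen bond forms, a carbon-hydrogen bond breaks, a hydrogen-nitrogen bond breaks, a carbon-nitrogen single bond becomes a double bond and a carbon-nitrogen double bond becomes a single bond: this pattern the step shares with the other members of its class, steps that start from two molecules, all from a public data set, all recomputed alike. The sorting looks at the changing bonds and at which of them share an atom, at nothing beyond in the molecules; the members hold up to 9 non-hydrogen atoms. Both moving hydrogens come from the amine, one from each end of C1-N9. H1 goes from carbon to carbon: H1-C1 breaks and C8-H1 forms. H9 goes from nitrogen to nitrogen: H9-N9 breaks and N3-H9 forms. C1-N9 rises to a double bond and C8-N3 drops to a single bond. At the saddle point the reacting atoms form a ring of six atoms: C8, N3, H9, N9, C1, H1. The new molecules are the imine `C/[CH:1]=[N:9]/C`, where C1 bears one hydrogen and N9 bears none, and triaminomethane `N[CH:8](N)[NH2:3]`, where C8 now bears the former H1 and N3 is an amino nitrogen. Gas phase, electronic energies, barriers from the separated molecules; the geometries come from B3LYP-D3(BJ)/def2-SVP. The barrier of this step: 51.3 kcal/mol at M06-2X/def2-TZVP; 52.0 kcal/mol at ωB97M-V/def2-TZVP; the move, +0.7 kcal/mol. The 33 steps of its class computed alike show +0.9 kcal/mol in the median for that change, eight of ten between -0.1 kcal/mol and +1.4 kcal/mol: this step lies inside that span. A median move of +0.9 kcal/mol is less than the scatter around it: the allowance counts for more than the median; for a next step computed alike expect the barrier at ωB97M-V/def2-TZVP within 1.0 kcal/mol of its barrier at M06-2X/def2-TZVP plus the class's median: in the class itself that held for eight of ten or more of the steps. With nothing added this step's barrier at M06-2X/def2-TZVP lies 0.7 kcal/mol from the one at ωB97M-V/def2-TZVP; the class's median brings it to 52.2 kcal/mol, which is 0.2 kcal/mol off: within the allowance. This step is one of the 33 steps counted.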